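Two bonds have to be made in `FC(F)(F)[C:6]#[N+:5][O-:2].CN(Cc1ccccc1)[C:8]#[N:3]>>CN(Cc1ccccc1)[c:8]1[o:2][n:5][c:6](C(F)(F)F)[n:3]1`: C6-N3 forms and O2-C8 forms. Let us read the board. C6 carries the trifluoromethyl group and is bonded to N5, which carries O2. C8 is the cyano carbon, bonded to N3 and to an amino nitrogen with its methyl and benzyl groups. As drawn, C6-N5 and N3-C8 are triple bonds on the left and ring bonds on the right, and O2, N5, C6, N3 and C8 close a ring of five atoms. As drawn, from left to right, this step is a 1,3-dipolar cycloaddition of a nitrile oxide to a cyano group.

We have one saddle point to discuss, and three things are open. How high is it? From where do we count? How far does the answer move when we change the method or add a solvent?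

We fix the convention now: energies are given in electronic energy at ωB97M-V/def2-TZVP//B3LYP-D3(BJ)/def2-SVP in the gas phase and a barrier is counted from the separated molecules, unless something else is named. The calculation gives a barrier of 11.0 kcal/mol at ωB97M-V/def2-TZVP//B3LYP-D3(BJ)/def2-SVP in the gas phase, in electronic energy, above the separated molecules.

Now look at the reactant end of the path. The two partners sit there in a complex, a minimum that serves as a starting point of its own. Taken as the zero, that minimum gives a barrier of 17.2 kcal/mol at ωB97M-V/def2-TZVP//B3LYP-D3(BJ)/def2-SVP in the gas phase, in electronic energy, above the complex of the two partners. How far apart do the two zeros lie with the method that made the structures? Counted from the complex of the two partners the barrier in electronic energy at B3LYP-D3(BJ)/def2-SVP in the gas phase is 8.6 kcal/mol higher than counted from the separated molecules. The depth of the complex is no sharp number here: in a double-zeta basis close partners borrow each other's basis functions, and that lowers both the complex and the transition state by a few kcal/mol against the separated molecules.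

Let us leave the zeros and turn to the method. What becomes of the barrier when the method changes and the structures stay? Keeping the structures of the saddle point and of the minima on both sides as B3LYP-D3(BJ)/def2-SVP gave them, the barrier in electronic energy above the separated molecules in the gas phase is 5.3 kcal/mol at B3LYP-D3(BJ)/def2-SVP, 5.1 kcal/mol at B3LYP-D3(BJ)/6-31G(d), 10.7 kcal/mol at ωB97X-D/6-311+G(d,p), 9.0 kcal/mol at ωB97X-D/def2-SVP and 11.0 kcal/mol at ωB97M-V/def2-TZVP. We can take each one in turn against the method that made the structures. To begin, set against B3LYP-D3(BJ)/def2-SVP, B3LYP-D3(BJ)/6-31G(d)//B3LYP-D3(BJ)/def2-SVP moves the barrier, counted from the separated molecules, by 0.2 kcal/mol: the two values count as about the same; both barriers are in electronic energy in the gas phase. Then set against B3LYP-D3(BJ)/def2-SVP, ωB97X-D/def2-SVP//B3LYP-D3(BJ)/def2-SVP raises the barrier, counted from the separated molecules, by 3.7 kcal/mol; both barriers are in electronic energy in the gas phase. And set against B3LYP-D3(BJ)/def2-SVP, ωB97X-D/6-311+G(d,p)//B3LYP-D3(BJ)/def2-SVP raises the barrier, counted from the separated molecules, by 5.4 kcal/mol; both barriers are in electronic energy in the gas phase.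

The continuum solvents come at the end of our list. For the polar pair of models, going from the gas phase to a conductor-like polarizable continuum model of acetonitrile at B3LYP-D3(BJ)/def2-SVP, in electronic energy, raises the barrier, counted from the separated molecules, by 3.7 kcal/mol, and going from the gas phase to the SMD (solvation model based on density) continuum model of acetonitrile at B3LYP-D3(BJ)/def2-SVP, in electronic energy, raises the barrier, counted from the separated molecules, by 3.2 kcal/mol. For the other pair, going from the gas phase to a conductor-like polarizable continuum model of toluene at B3LYP-D3(BJ)/def2-SVP, in electronic energy, raises the barrier, counted from the separated molecules, by 2.0 kcal/mol, and going from the gas phase to the SMD (solvation model based on density) continuum model of toluene at B3LYP-D3(BJ)/def2-SVP, in electronic energy, raises the barrier, counted from the separated molecules, by 1.7 kcal/mol.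

Where does the step lead? The step shows a -60.5 kcal/mol reaction energy at B3LYP-D3(BJ)/def2-SVP in the gas phase, in electronic energy, between the minima at the two ends of the path. The path has a -67.6 kcal/mol reaction energy at ωB97M-V/def2-TZVP//B3LYP-D3(BJ)/def2-SVP in the gas phase, in electronic energy, between the minima at the two ends of the path.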